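As drawn, the two oximes `C#C/[C:8]([CH3:6])=[N:4]/[OH:9]` and `[CH3:6]/[C:8](=[N:4]\[OH:9])[C@H]1CO1` share one skeleton. C8 is doubly bonded to N4, N4 bears the hydroxyl group made of O9 and H9, and C8 also carries the methyl carbon C6 with H6. The remaining position on C8 is the one that varies: an ethynyl group in one member, an oxiran-2-yl group in the other. H6-H9 forms, C6-H6 breaks and O9-H9 breaks, and the reacting atoms make a ring of six atoms at the transition state. C8 itself keeps all its neighbours, yet it stands next to C6 and N4 and lies inside that ring, and in the drawn product its double bond has moved to C6, while N4-O9 has risen to a double bond.

The forecaster reasoned that the triple bond would be conjugated with the reorganizing pi system at C8. It reasoned that such delocalization should stabilize the saddle point relative to the reactant. The oxiran-2-yl group was expected to act much like a plain alkyl group, offering no conjugation. From the structures one would therefore expect the ethynyl member to pass over the lower barrier.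

A word on conventions is needed before any value: energies are given in electronic energy at ωB97M-V/def2-TZVP//B3LYP-D3(BJ)/def2-SVP in the gas phase, unless something else is named, and a barrier is counted from the minimum at the reactant end of the path. For the effect of the exchange the calculation gives a plain statement: the barrier in electronic energy above the minimum at the reactant end of the path at ωB97M-V/def2-TZVP//B3LYP-D3(BJ)/def2-SVP in the gas phase of the oxiran-2-yl member and that of the ethynyl member lie 0.4 kcal/mol apart, which counts as about the same. On the ranking of the two members, the blind forecast that the ethynyl member would have the lower barrier does not hold: the barrier in electronic energy above the minimum at the reactant end of the path at ωB97M-V/def2-TZVP//B3LYP-D3(BJ)/def2-SVP in the gas phase for the ethynyl member, 73.3 kcal/mol, and that for the oxiran-2-yl member, 73.7 kcal/mol, are about the same.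

The transition states can then be examined bond by bond, and here the bond orders are of Wiberg's kind, in the IAO basis, at B3LYP-D3(BJ)/def2-SVP. The two bonds to hydrogen that break come up for the ethynyl member: at the transition state of the ethynyl member, C6-H6 and O9-H9 are about equally far along. For the other member, at the transition state of the oxiran-2-yl member, C6-H6 and O9-H9 are about equally far along. As to position on the path, the calculation finds that the transition state is late in both members. Setting the geometries and bond-order shares side by side, the calculation finds that the two members are about the same in the H6-H9 distance, the C6-H6 distance, the O9-H9 distance, the share of its change in bond order that H6-H9 has made, the share of its change in bond order that C6-H6 has made and the share of its change in bond order that O9-H9 has made, all at the transition state. Where the step ends is the next item, and the calculation finds that the reaction energy in electronic energy between the minima at the two ends of the path at ωB97M-V/def2-TZVP//B3LYP-D3(BJ)/def2-SVP in the gas phase for the ethynyl member, 49.4 kcal/mol, and that for the oxiran-2-yl member, 49.4 kcal/mol, are about the same. The level of the geometries has its own values, and there the calculation gives a barrier of 66.7 kcal/mol in electronic energy above the minimum at the reactant end of the path at B3LYP-D3(BJ)/def2-SVP in the gas phase for the ethynyl member. Beside it the calculation gives a barrier of 66.3 kcal/mol in electronic energy above the minimum at the reactant end of the path at B3LYP-D3(BJ)/def2-SVP in the gas phase for the oxiran-2-yl member.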